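`Fc1c(F)c(F)c(C[C:5]#[CH:9])c(F)c1F.C1CO[BH:4]O1`

Take the three bonds C5-B4, C9-H4 and B4-H4 in this reaction, the two you have to make and the one you have to break: `Fc1c(F)c(F)c(C[C:5]#[CH:9])c(F)c1F.C1CO[BH:4]O1>>Fc1c(F)c(F)c(C[C:5](=[CH2:9])[B:4]2OCCO2)c(F)c1F`. As drawn, from left to right, this step is a hydroboration of an alkyne by a free monomeric borane, boron and hydrogen adding to one side over four centres. What do you have on the left? Two molecules. The alkyne is built on a pentafluorophenyl ring, six carbons with fluorine on five of them, and the sixth carbon carries a methylene link to C5. C5 is triply bonded to C9, and C9 ends the chain with one hydrogen of its own. The borane is a five-membered ring of B4, two oxygens and two methylene carbons, with an oxygen on each side of boron; B4 carries H4 as its third neighbour. And on the right? One molecule, holding every atom of the two on the left. Which bonds are new? C5-B4 joins the ring of boron and oxygen to the chain at C5, the carbon that bears the methylene link. C9-H4 puts the hydrogen from boron on the terminal carbon. B4-H4 is gone: H4 passes from B4 to C9. What does each reacting atom carry on the product side? B4 has its two oxygens and C5 as neighbours. C5 has B4, the methylene link and C9. C9 has two hydrogens, the former H4 and the one it carried on the left. Between C5 and C9 you read a double bond where the left side has a triple bond. Both levels are run on one set of geometries, from B3LYP-D3(BJ)/def2-SVP; reaction energies are differences between the separate, relaxed molecules of the two sides; the comparison is of electronic energies in the gas phase. The reaction energy of this step is -48.7 kcal/mol at M06-2X/def2-TZVP, -51.0 kcal/mol at ωB97M-V/def2-TZVP: a shift of -2.3 kcal/mol. For this class (155 counted steps), the median shift is -1.9 kcal/mol and eight of ten fall between -2.3 kcal/mol and -1.5 kcal/mol; this step is among those counted and lies at the lower end of that span. For a further step in this class, its reaction energy at M06-2X/def2-TZVP less 1.9 kcal/mol stands for the one at ωB97M-V/def2-TZVP, give or take 0.4 kcal/mol, that span's farthest reach from its median; the margin is on the shift between the two levels alone, not on how accurate either level is. For this step the rule yields -48.7 kcal/mol less 1.9 kcal/mol, that is -50.6 kcal/mol; at ωB97M-V/def2-TZVP the calculation gives -51.0 kcal/mol; the two values lie 0.4 kcal/mol apart, inside the margin; the rule aside, 2.3 kcal/mol separates the value at M06-2X/def2-TZVP from the value at ωB97M-V/def2-TZVP.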